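The path starts at its reactant end, before any bond has started to change. Drawn from there to the products, the step is `O=[S:3](c1ccco1)c1ccco1.C[C:5](=[O:8])[O:2][OH:6]>>O=[S:3](c1ccco1)(c1ccco1)=[O:6].C[C:5]([OH:8])=[O:2]`. As drawn, from left to right, this step is an oxidation of a sulfoxide to a sulfone by a peracid.

What stands at the sulfur? The sulfoxide is `O=[S:3](c1ccco1)c1ccco1`. Its sulfur, S3, carries three groups: an unlabelled oxygen, joined by a double bond as drawn, and two furan rings. Each of these rings has five members, four carbons and one oxygen. Each is joined to S3 through the ring carbon next to the ring oxygen, so both carbons on S3 are ring carbons of the same kind.

What stands at the oxygen that is to be passed on? The peracid is `C[C:5](=[O:8])[O:2][OH:6]`, peracetic acid. A methyl group stands on C5. C5 also bears O8, by a double bond as drawn, and O2, by a single bond. O2 is joined to O6, and O6 carries H6. The atoms thus run in a chain from C5 through O2 and O6 to H6, and O6 has no neighbours beyond O2 and H6.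

Which bonds must change between the two ends? The sulfone is `O=[S:3](c1ccco1)(c1ccco1)=[O:6]`. There O6 stands on S3 beside the oxygen that S3 already carried, and both furan rings are still in place. S3-O6 forms and O6-O2 breaks. The other product, acetic acid, is `C[C:5]([OH:8])=[O:2]`. Here the former H6 stands on O8. O6-H6 breaks and H6-O8 forms. Two bonds form and two break, all in the same step.

What becomes of the group around C5? The methyl group stays on it, and both O2 and O8 stay on it as well. In the reactant O8 holds the double bond to C5; in the product O2 holds it. O2-C5 rises to a double bond, and C5-O8 drops to a single bond. Neither of these two bonds is made or lost outright, so they count among neither the forming nor the breaking bonds.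

How far a bond has come means the share that it has made of its change in Wiberg bond order between the path's two ends; energies are electronic, at B3LYP-D3(BJ)/def2-SVP, in the gas phase, counted from the complex of the two partners. 16.5 kcal/mol is the barrier, -59.5 kcal/mol the reaction energy. At the saddle point S3-O6 measures 2.08 Å (bond order 0.35), H6-O8 measures 1.65 Å (bond order 0.15), O6-H6 measures 1.01 Å (bond order 0.71) and O6-O2 measures 1.80 Å (bond order 0.51). The 47 steps of its class, computed alike, have a median of 24% for how far the four forming and breaking bonds have come at the saddle point, and eight of ten lie between 21% and 26%; here it is 25% on the mean: this step lies at the upper edge of that span, within a point of its end. Up to a reaction energy of -64.1 kcal/mol, their median, these steps make up the more downhill half, with saddle points at a median of 23%; the other half at 25%: 2 points apart, the more downhill half the less far along, but step by step the tie is weak (a correlation of +0.46 between reaction energy and progress; under +0.50): in this class the two halves do not part clearly; this step is of the less downhill half. Three classes, computed alike and ordered by their median reaction energies, each with that median and, behind it, the median of how far the bonds have come at its saddle points: this step's class, 47 steps: -64.1 kcal/mol, 24%; an uncatalysed four-centre hydrosilylation of carbon dioxide, 44 steps: -12.1 kcal/mol, 49%; a cheletropic loss of sulfur dioxide from a 3-sulfolene to a diene, 495 steps: +1.0 kcal/mol, 54%. A next step of this step's class has 3 points to allow for around the class's median: eight of ten or more of its steps keep within that. Oxidised sulfur needs a larger basis than def2-SVP. This step's reaction energy is better taken from ωB97M-V/def2-TZVP, which on the same geometries gives -73.7 kcal/mol. At ωB97M-V/def2-TZVP the median reaction energy for this step's class would be about -78 kcal/mol in place of -64.1 kcal/mol. At ωB97M-V/def2-TZVP the median reaction energy for the cheletropic loss of sulfur dioxide from a 3-sulfolene to a diene would be about +14 kcal/mol in place of +1.0 kcal/mol.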